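The question is what the barrier of the step `C=[C:1]([C:8](C)=O)[CH:9](N)[NH2:2]>>C=[C:1]=[CH:9]N.C[C:8](=O)[NH2:2]` comes to in two calculations on one set of geometries, whether this step goes with its class, and what is to be allowed for on a next step of the class. As drawn, C9 carries two amino groups, one of them the group of N2, and one hydrogen; C1, its neighbour, carries a terminal methylene group and the acetyl carbon C8, which bears a methyl group and a carbonyl oxygen. What changes in this step is this: a carbon-nitrogen bond forms, a carbon-carbon bond breaks, a carbon-nitrogen bond breaks and a carbon-carbon single bond becomes a double bond; the class of this step holds steps that start from one molecule, taken from two public data sets and computed anew, that share one pattern of such changes with it. The class takes in which changing bonds share an atom and leaves out all else in a structure; in size the members go up to 10 non-hydrogen atoms. The reactant `C=[C:1]([C:8](C)=O)[CH:9](N)[NH2:2]` is one open-chain ketone with a carbon-carbon double bond at C1. Its reacting atoms run as a chain N2, C9, C1, C8. At the saddle point these atoms form a ring of four atoms. C8-N2 forms between the carbonyl carbon and the nitrogen on C9, while C8-C1 and C9-N2 break. The step gives two molecules. In the amide `C[C:8]([NH2:2])=O`, C8 now bears N2. In the allene `C=[C:1]=[CH:9]N`, C9-C1 rises to a double bond, C1 bears two double bonds, and C9 bears the remaining amino group. Counted from the minimum at the reactant end of the path: electronic energies, gas phase, geometries from B3LYP-D3(BJ)/def2-SVP throughout. This step's barrier is 50.9 kcal/mol at B3LYP-D3(BJ)/def2-SVP and 54.8 kcal/mol at ωB97M-V/def2-TZVP: it moves by +3.9 kcal/mol. Among the 419 steps of its class computed alike the median move is +3.8 kcal/mol; between +0.7 kcal/mol and +7.7 kcal/mol lie eight of ten: this step lies inside that span. Here the allowance outweighs the class's median move, +3.8 kcal/mol; take the barrier at B3LYP-D3(BJ)/def2-SVP of a next step computed alike and add the median of its class; the barrier at ωB97M-V/def2-TZVP should lie within 3.9 kcal/mol of that: it held in eight of ten or more of these steps. If nothing is added, this step's barrier at B3LYP-D3(BJ)/def2-SVP is 3.9 kcal/mol off the one at ωB97M-V/def2-TZVP; the class's median added gives a sum of 54.7 kcal/mol, 0.1 kcal/mol away: within the allowance. This step belongs to the 419 steps counted.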